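`C/[N:3]=[N+:8](\C)[N-:9]C(=O)C(F)(F)F.C/[CH:1]=[CH:4]/CC#N>>C[N:3]1[N:8](C)[N:9](C(=O)C(F)(F)F)[C@H:1](C)[C@H:4]1CC#N`

`CC(=O)[N-:9]/[N+:8](C)=[N:3]/C.C/[CH:1]=[CH:4]/CC#N>>CC(=O)[N:9]1[N:8](C)[N:3](C)[C@H:4](CC#N)[C@H:1]1C`

One class holds both reactions shown: taken from left to right as drawn, either one is a 1,3-dipolar cycloaddition of an azimine to an alkene.

The single change between the two structures is the group on N9: a trifluoroacetyl group in the trifluoroacetyl member, an acetyl group in the acetyl member. On the left-hand side of each reaction stand two molecules. One is an azimine, an open chain of three nitrogen atoms in which N3 and N8 are joined by a double bond, N8 bears a formal positive charge and N9 a formal negative charge. The other is an alkene with a double bond between C1 and C4, where C1 bears a methyl group and C4 a cyanomethyl group. On the right-hand side of each reaction stands one molecule, built on a saturated ring of five atoms, with the three nitrogen atoms in a row, the two carbon atoms next to each other, and no formal charges.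

The right-hand side has two bonds that the left-hand side has not: N3-C4 and N9-C1. No bond is gone outright: N3-N8 drops to a single bond, and C4-C1 drops to a single bond.

On both sides the changed group is attached through its carbonyl carbon to N9, an atom whose bonds change. The atoms that differ are on the carbon two bonds from N9, the one bonded to the carbonyl carbon: three fluorine atoms in the trifluoroacetyl member, three hydrogen atoms in the acetyl member.

Lower means more negative or less positive, and a lower member is named only where the two differ by more than 1.0 kcal/mol; the structures of reactants and products were optimised once, at B3LYP-D3(BJ)/def2-SVP, and both levels use them; right-hand side less left-hand side, taken between the separate, relaxed molecules of the two sides: that is either member's reaction energy; the four reaction energies are electronic energies, computed for the gas phase.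

The trifluoroacetyl member has a reaction energy of -34.9 kcal/mol at B3LYP/def2-SVP, the acetyl member one of -36.4 kcal/mol, so that the acetyl member lies 1.5 kcal/mol lower.

Taken at B3LYP-D3(BJ)/def2-SVP, the reaction energy is -45.8 kcal/mol in the trifluoroacetyl member's case and -48.0 kcal/mol in the acetyl member's; the difference comes to 2.2 kcal/mol, and the lower value belongs to the acetyl member.

The difference, the acetyl member's reaction energy less the trifluoroacetyl member's, is itself a reaction energy: that of a formal exchange, the acetyl member's reaction run forwards and the trifluoroacetyl member's run backwards.

Putting B3LYP-D3(BJ)/def2-SVP in place of B3LYP/def2-SVP shifts the trifluoroacetyl member's reaction energy by -10.9 kcal/mol and the acetyl member's by -11.6 kcal/mol; with its sign, the difference is -1.5 kcal/mol before and -2.2 kcal/mol after the change, 0.7 kcal/mol apart.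

For this class the count runs over 289 pairs, which draw on 214 reactions: 0.5 kcal/mol is the median size of a difference's change, 9.4 kcal/mol that of a reaction energy's shift; in eight pairs out of ten the change is 1.1 kcal/mol or less; of 217 pairs with a lower member at B3LYP/def2-SVP, that member is still the lower at B3LYP-D3(BJ)/def2-SVP in 202, the other one in none, and the call is too close in 15; this pair is part of that count.

In the case of one more pair from this class, take the difference at B3LYP-D3(BJ)/def2-SVP to be its value at B3LYP/def2-SVP: within 1.1 kcal/mol of that value eight times out of ten; of the 217 ranked pairs the ranking survives in 202; single reaction energies are shifted at least twice as much, 9.4 kcal/mol against 0.5 kcal/mol in the median; the 1.1 kcal/mol reflects how the differences scatter, not how accurate either level is.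

The rule, applied to this pair, misses by 0.7 kcal/mol, within the 1.1 kcal/mol allowed; at B3LYP/def2-SVP as at B3LYP-D3(BJ)/def2-SVP, the lower reaction energy belongs to the acetyl member.

How often such an estimate holds was counted on some computed cases of the class; for further cases it may hold less often.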